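The forecaster saw the two reacting structures, the bonds that change, the level of theory and the medium. It saw none of the calculation's numbers: neither an energy nor a length nor a bond order.

The reaction as drawn is `CC[N+:9](=[CH2:5])[O-:6].CC[C:3](C)=[CH2:8]>>CC[N:9]1[CH2:5][CH2:8][C@@:3](C)(CC)[O:6]1`. The step drawn here, read from left to right, is a 1,3-dipolar cycloaddition of a nitrone to an alkene. Partner A is `[CH2:5]=[N+:9]([O-:6])CC`, which bears C5, O6 and N9, and partner B is `[CH2:8]=[C:3](C)CC`, which bears C3 and C8.

What do the drawings themselves show? In partner A, N9 carries the ethyl group, a double bond to the methylene carbon C5 and a single bond to O6. N9 bears the positive formal charge and O6 the negative one. In partner B, the methylene carbon C8 is doubly bonded to C3, and C3 carries a methyl group and an ethyl group. Two bonds form, C5-C8 and O6-C3. The product is a five-membered ring of N9, C5, C8, C3 and O6, and in it C5-N9 and C8-C3 have dropped to single bonds. Three questions stand open: how far along the transition state lies, how long the two forming bonds are there, and how high the barrier is.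

Where should the transition state lie? The forecaster reasoned that two pi bonds would give way to two sigma bonds. It reasoned that this exchange should make the step markedly exothermic and should push the transition state toward the reactant side. The forecaster expected both forming bonds to be still long at that point. It concluded that the transition state would be early.

Which forming bond should be the longer one? The forecaster reasoned that C3 with its two alkyl groups would be the better centre for stabilising charge. It expected O6-C3 to be the longer of the two forming bonds at the transition state and C5-C8 the shorter.

What should the barrier depend on? The forecaster thought that the unsubstituted carbon C5 would keep partner A reactive. It judged that the electronic mismatch between the partners should be small. It assumed that the way from the complex of the partners to a compact transition state would carry an added entropic cost.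

Now the calculation. Along the path the bonds change in one stage. The optimised path passes through an exo transition state with a single imaginary frequency of 395i cm-1, and there the reacting atoms form a ring of five atoms.

How long are the forming bonds at this point? The two carbon ends stand at a C5-C8 distance of 2.18 Å at the transition state. The forecast of 2.18 Å for C5-C8 came out exactly right, which counts as a hit. On the oxygen side the optimised structure has an O6-C3 distance of 2.20 Å. The forecast of 2.38 Å for O6-C3 came out 0.18 Å too long. The closed ring then has a C5-C8 distance of 1.53 Å at the product end of the path and an O6-C3 distance of 1.46 Å.

What does the imaginary mode do with these two bonds? Of the stretching of the two forming bonds in the imaginary mode, C5-C8 makes up 69%, and the remainder belongs to the oxygen side: of the stretching of the two forming bonds in the imaginary mode, O6-C3 makes up 31%.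

Next comes the bonding itself; charges are IAO charges and bond orders are Wiberg bond orders in the IAO basis, at B3LYP-D3(BJ)/def2-SVP. The two new bonds stand at C5-C8 with a bond order of 0.39 at the transition state and O6-C3 with a bond order of 0.29. Among the bonds already present, the structure has C5-N9 with a bond order of 1.38, C8-C3 with a bond order of 1.52 and N9-O6 with a bond order of 1.21. C5-C8 has covered 39% of the way to its product bond order, and O6-C3 has covered 32% of the way to its product bond order. The two forming bonds have made 36% of their change in bond order on average, with a synchronicity of 0.89 at the transition state. The blind forecast that the transition state would be early holds: the transition state is early.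

The energies remain, and here the level is PBE0-D3(BJ)/def2-TZVP//B3LYP-D3(BJ)/def2-SVP in the gas phase, energies are told in free energy (low modes after Grimme, 1 M) and a barrier is measured from the complex of the two partners, save where something else is named. Which pair of frontier orbitals lies closer? The gap from the HOMO of partner B to the LUMO of partner A at B3LYP-D3(BJ)/def2-SVP, 6.1 eV, is smaller than the gap from the HOMO of partner A to the LUMO of partner B at B3LYP-D3(BJ)/def2-SVP, 6.5 eV.

What does it cost to bring the partners into their transition-state shapes, and what comes back? The 15.2 kcal/mol of electronic energy to distort partner A, the 8.7 kcal/mol of electronic energy to distort partner B and the electronic interaction energy of -15.7 kcal/mol between them add up to the barrier of 8.2 kcal/mol in electronic energy above the separated molecules at B3LYP-D3(BJ)/def2-SVP in the gas phase.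

How does the step end, and how high is the climb on the way? The whole step comes with a reaction energy of -24.0 kcal/mol at PBE0-D3(BJ)/def2-TZVP//B3LYP-D3(BJ)/def2-SVP in the gas phase, in free energy (low modes after Grimme, 1 M), between the minima at the two ends of the path. The climb to the transition state comes out as a 16.8 kcal/mol barrier at PBE0-D3(BJ)/def2-TZVP//B3LYP-D3(BJ)/def2-SVP in the gas phase, in free energy (low modes after Grimme, 1 M), above the complex of the two partners. The blind forecast of 22.0 kcal/mol for the barrier in free energy (low modes after Grimme, 1 M) above the complex of the two partners at PBE0-D3(BJ)/def2-TZVP//B3LYP-D3(BJ)/def2-SVP in the gas phase came out 5.2 kcal/mol too high.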